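Let us start with what the drawing gives us. In `COC[C@@H:9]([C:6](C)=[O:5])[Si:2](C)(C)C` the carbon C9 carries a trimethylsilyl group through Si2, a methoxymethyl arm, one hydrogen and the carbonyl carbon C6. C6 in turn holds the carbonyl oxygen O5 and a methyl group. The silicon therefore sits on the carbon next to the carbonyl, with C6 standing between C9 and O5. Now we draw the partner, `COC[C@H:9]([C:6](C)=[O:5])[Si:2](C)(C)C`. It has the same atoms joined in the same way, and we see that the two differ in the sense of the stereocentre at C9. They are mirror images, but the hand drawn is arbitrary: either enantiomer can take either of the two paths that follow.

Next we write out the step itself, once for each of them: `COC[C@@H:9]([C:6](C)=[O:5])[Si:2](C)(C)C>>COC/[CH:9]=[C:6](/C)[O:5][Si:2](C)(C)C` and `COC[C@H:9]([C:6](C)=[O:5])[Si:2](C)(C)C>>COC/[CH:9]=[C:6](\C)[O:5][Si:2](C)(C)C`. Reading the two sides of either line against each other, we see that Si2-O5 forms and Si2-C9 breaks. C9-C6 rises to a double bond, and C6-O5 drops to a single bond. The silicon has moved from carbon to oxygen, and the list of changing bonds is the same on both lines.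

So the fork is one of names and not of bonds. One line ends in the Z-alkene `COC/C=C(/C)O[Si](C)(C)C`, the other in the E-alkene `COC/C=C(\C)O[Si](C)(C)C`. We will call them the Z-alkene path and the E-alkene path. What can we say about them before any number goes on the board?

The forecaster reasoned that the whole difference would lie in the transition states. It expected C9 to flatten on the way there. It expected the methoxymethyl arm to lie beside the methyl on C6 on the E-alkene path, and beside O5 on the Z-alkene path. The forecaster argued that the methyl would push back against the arm, and that the E-alkene path would pay an eclipsing penalty for it. The ether oxygen of the arm might lean toward the silicon for a weak stabilizing contact. The forecaster expected that the Z-alkene path would have the lower barrier, and it thought that the gap would be small.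

Unless something else is named, an energy here is an electronic energy at ωB97M-V/def2-TZVP on geometries from B3LYP-D3(BJ)/def2-SVP in the gas phase, and a barrier is counted from the reactant at its lowest located minimum. Turning to the pair of barriers, the blind forecast that the Z-alkene path would have the lower barrier does not hold: the barrier in electronic energy above the reactant at its lowest located minimum at ωB97M-V/def2-TZVP//B3LYP-D3(BJ)/def2-SVP in the gas phase on the E-alkene path, 30.4 kcal/mol, is lower than that on the Z-alkene path, 33.0 kcal/mol. The blind forecast of 1.5 kcal/mol for the gap by which the Z-alkene path would lie below the other, both barriers taken in electronic energy above the reactant at its lowest located minimum at ωB97M-V/def2-TZVP//B3LYP-D3(BJ)/def2-SVP in the gas phase, came out 4.1 kcal/mol too large. Written as one gap between the two paths, the barrier in electronic energy above the reactant at its lowest located minimum at ωB97M-V/def2-TZVP//B3LYP-D3(BJ)/def2-SVP in the gas phase of the Z-alkene path lies 2.6 kcal/mol above that of the E-alkene path. The E-alkene path is favoured over the Z-alkene path, of the paths computed.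

Now we go to the saddle points themselves and look at the silicon, which is the atom changing partners. We need a yardstick for its two bonds: by bond order is meant the Wiberg bond order in the IAO basis, at B3LYP-D3(BJ)/def2-SVP. How does the bond being lost stand against the bond being made on each path? At the Z-alkene transition state, Si2-C9 and Si2-O5 are about equally far along, and at the E-alkene transition state, Si2-C9 and Si2-O5 are about equally far along. And where on the way from reactant to product do these saddle points sit? The transition state is central in both paths. Setting the two structures side by side at the silicon, the two paths are about the same in the Si2-O5 distance, the Si2-C9 distance, the share of its change in bond order that Si2-O5 has made and the share of its change in bond order that Si2-C9 has made, all at the transition state.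

Where do the two paths end up relative to their reactants? The reaction energy in electronic energy between the separate, relaxed molecules of the two sides at ωB97M-V/def2-TZVP//B3LYP-D3(BJ)/def2-SVP in the gas phase on the Z-alkene path, -9.3 kcal/mol, is lower than that on the E-alkene path, -8.2 kcal/mol. Last on the board, the method that gave us the geometries has its own pair of barriers: the barrier in electronic energy above the reactant at its lowest located minimum at B3LYP-D3(BJ)/def2-SVP in the gas phase on the Z-alkene path, 37.0 kcal/mol, is higher than that on the E-alkene path, 33.7 kcal/mol.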